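Let us put the step on the board: `C[C:4](=O)[C@:1]1(C)[CH:2]=[CH:9][C:6](c2ncco2)=[CH:7]1>>C[C:4](=O)[C@H:2]1[C:1](C)=[CH:7][C:6](c2ncco2)=[CH:9]1`. As drawn, from left to right, this step is a [1,5]-sigmatropic shift of an acyl group around a cyclopentadiene ring.

The forecaster reasoned that the migrating atom mattered a great deal, since it is a carbonyl carbon. Let us read the drawing with that in mind. C4 is the carbonyl carbon of the acetyl group and is bonded to C1, which also bears the methyl group. C2 is a ring neighbour of C1, and the ring has five carbons. C4-C1 breaks and C4-C2 forms. C2-C9 and C6-C7 each drop to a single bond, while C1-C7 and C9-C6 each rise to a double bond.

The forecaster argued that an acyl group should move more easily than a plain alkyl group, because the carbonyl pi system could interact with the developing diene-like orbital. That interaction should delocalise charge and should let C4 sit bridged between C1 and C2, with both partial bonds relatively long and weak. The forecaster judged that the five-membered ring kept C2 close to C1, so the geometric cost of bridging should be small. The forecaster concluded that the barrier should sit well below what a methyl or alkyl migration would need. The forecaster also reasoned that moving the acetyl group to C2 should leave the product somewhat more stable than the reactant. A step close to thermoneutral but mildly downhill should then have a central transition state, with the breaking bond C4-C1 expected to be a little longer than the forming bond C4-C2.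

Now we turn to the calculation, with one convention written on the board: unless something else is named, an energy here is an electronic energy at PBE0-D3(BJ)/def2-TZVP on geometries from B3LYP-D3(BJ)/def2-SVP in the gas phase and a barrier is counted from the reactant at its lowest located minimum. For the whole step the calculation places a reaction energy of -2.5 kcal/mol at PBE0-D3(BJ)/def2-TZVP//B3LYP-D3(BJ)/def2-SVP in the gas phase, in electronic energy, between the reactant and the product, each at its lowest located minimum. The climb comes out as a barrier of 17.8 kcal/mol at PBE0-D3(BJ)/def2-TZVP//B3LYP-D3(BJ)/def2-SVP in the gas phase, in electronic energy, above the reactant at its lowest located minimum. The blind forecast of 23.0 kcal/mol for the barrier in electronic energy above the reactant at its lowest located minimum at PBE0-D3(BJ)/def2-TZVP//B3LYP-D3(BJ)/def2-SVP in the gas phase turned out 5.2 kcal/mol too high.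

Next we take the bond that has to break, with C4-C1 measuring 1.56 Å at the reactant end of the path. The optimised saddle structure has C4-C1 measuring 1.95 Å at the transition state. The forecast of 2.15 Å for C4-C1 turned out 0.20 Å too long.

Across the ring edge, the new bond appears with C4-C2 measuring 1.94 Å. The forecast of 2.10 Å for C4-C2 turned out 0.16 Å too long. The computed product has C4-C2 measuring 1.55 Å at the product end of the path.

A second convention belongs on the board now: by bond order is meant the Wiberg bond order in the IAO basis, by charge the IAO charge, at B3LYP-D3(BJ)/def2-SVP. The two bonds at the migrating carbon stand at a C4-C1 bond order of 0.40 at the transition state and a C4-C2 bond order of 0.40. Around the ring we find a C1-C7 bond order of 1.33 and a C9-C6 bond order of 1.35. Beside them we write a C2-C9 bond order of 1.38 and a C6-C7 bond order of 1.37.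

How far has each bond come? C4-C1 has made 57% of its change in bond order, and C4-C2 has made 42% of its change in bond order. The two forming and breaking bonds have made 49% of their change in bond order on average. The path runs in one stage. And for the look of the saddle point, the blind forecast that the transition state would be central holds: this is a central transition state.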